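`[CH:7]#[N+:1][CH2-:6].CCO[C:8]#[CH:5]>>CCO[C:8]1=[CH:5][CH2:6][N:1]=[CH:7]1`

`[CH:7]#[N+:1][CH2-:6].COC[C:8]#[CH:5]>>COC[C:8]1=[CH:5][CH2:6][N:1]=[CH:7]1`

The two reactions shown share their class: either one, taken from left to right as drawn, is a 1,3-dipolar cycloaddition of a nitrile ylide to an alkyne.

The single change between the two structures is the group on C8: ethoxy in the ethoxy member, methoxymethyl in the methoxymethyl member. On the left-hand side of each reaction stand two molecules: the nitrile ylide, with a carbon-nitrogen triple bond ending in C7, a positive charge on N1 and a negative charge on the methylene carbon C6; and a terminal alkyne, with a triple bond between C8 and C5. On the right-hand side stands one neutral molecule with a five-membered ring of C8, C5, C6, N1 and C7. The bonds C7-C8 and C6-C5 are new, and no drawn bond is gone. C8-C5 is a double bond on the right-hand side, as is the carbon-nitrogen bond at C7. The varied group stands on C8 on both sides, an atom whose bonds change. In the ethoxy member its oxygen is bonded to C8; in the methoxymethyl member a methylene carbon is bonded to C8, with the oxygen on that methylene carbon.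

Neither the kind of energy nor the medium changes: each number is an electronic reaction energy in the gas phase; either member's reaction energy is a difference between the separate, relaxed molecules of the two sides: right-hand side less left-hand side; at neither level is a structure relaxed again: reactants and products stand as optimised at B3LYP-D3(BJ)/def2-SVP; reaction energies are ranked with their signs, the more negative being the lower, and not ranked at 1.0 kcal/mol or less apart.

At B3LYP/def2-SVP, -96.4 kcal/mol is computed as the reaction energy of the ethoxy member, -88.3 kcal/mol as that of the methoxymethyl member, so that the ethoxy member lies 8.1 kcal/mol lower.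

The ethoxy member has a reaction energy of -100.9 kcal/mol at B3LYP-D3(BJ)/def2-SVP, the methoxymethyl member one of -93.7 kcal/mol; the ethoxy member's reaction energy is the lower of the two, by 7.2 kcal/mol.

Run the methoxymethyl member's reaction forwards and the ethoxy member's backwards, on paper: the energy of that exchange is the methoxymethyl member's reaction energy less the ethoxy member's.

The ethoxy member's reaction energy shifts by -4.5 kcal/mol between B3LYP/def2-SVP and B3LYP-D3(BJ)/def2-SVP; the methoxymethyl member's shifts by -5.4 kcal/mol; that takes the difference from +8.1 kcal/mol to +7.2 kcal/mol: a change of 0.9 kcal/mol.

For 330 counted pairs from 305 reactions of the class, the median shift of a reaction energy is 7.0 kcal/mol in size, the median change of a difference 0.7 kcal/mol; eight in ten differences change by 1.4 kcal/mol or less; of 218 pairs with a lower member at B3LYP/def2-SVP, that member is still the lower at B3LYP-D3(BJ)/def2-SVP in 161, the other one in 1, and the call is too close in 56; this pair was itself counted for the class.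

If a pair is a new one of this class, estimate the difference at B3LYP-D3(BJ)/def2-SVP by the one at B3LYP/def2-SVP; eight times out of ten the two lie within 1.4 kcal/mol; of the 218 ranked pairs the ranking survives in 161; one reaction energy alone shifts by 7.0 kcal/mol in the median, at least double the 0.7 kcal/mol of a difference; the accuracy of either level is not what these counts test.

In this pair the difference changes by 0.9 kcal/mol, within the rule's 1.4 kcal/mol; the ethoxy member stays the lower member, at B3LYP/def2-SVP and at B3LYP-D3(BJ)/def2-SVP.

How often such an estimate holds was counted on some computed cases of the class; for further cases it may hold less often.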